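`O=[S:10]1(=O)[CH2:6][CH:1]=[CH:9][C:7](c2ccccc2F)=[CH:4][CH2:2]1`

Sulfur S10 in `O=[S:10]1(=O)[CH2:6][CH:1]=[CH:9][C:7](c2ccccc2F)=[CH:4][CH2:2]1` carries two oxygens and two carbons, C6 and C2, and it closes a seven-membered ring that runs S10, C6, C1, C9, C7, C4, C2. Both carbons on sulfur are methylene groups, with nothing but hydrogen as their other substituents. The neighbour of C6 is C1, one end of the double bond C1-C9; the neighbour of C2 is C4, one end of the double bond C7-C4. The one substituent on the ring carbons, an ortho-fluorophenyl group, stands on C7, two bonds from C2 and three bonds from C6, so the two sides of the ring differ as drawn. The reaction as drawn is `O=[S:10]1(=O)[CH2:6][CH:1]=[CH:9][C:7](c2ccccc2F)=[CH:4][CH2:2]1>>O=[S:10]=O.Fc1ccccc1/[C:7](=[CH:9]/[CH:1]=[CH2:6])[CH:4]=[CH2:2]`. The step drawn here, read from left to right, is a cheletropic loss of sulfur dioxide from a 2,7-dihydrothiepine 1,1-dioxide to a hexa-1,3,5-triene whose middle double bond is cis along the chain. Two bonds break, C6-S10 and C2-S10, and S10 departs with its two oxygens as `O=S=O`. In the carbon chain, C6-C1, C9-C7 and C4-C2 each rise to a double bond, and C1-C9 and C7-C4 each drop to a single bond. The open-chain product `[CH2:6]=[CH:1]/[CH:9]=[C:7](\[CH:4]=[CH2:2])c1ccccc1F` has three double bonds along a row of six carbons: C6 and C2 now stand as its two methylene ends, each doubly bonded to one carbon and free of sulfur, and the aryl group sits on C7 of the middle double bond. The geometries come from B3LYP-D3(BJ)/def2-SVP; the barriers, electronic energies in the gas phase, count from the reactant at its lowest located minimum. This step's barrier is 34.9 kcal/mol at M06-2X/def2-TZVP and 37.6 kcal/mol at ωB97M-V/def2-TZVP: it moves by +2.7 kcal/mol. Over 109 steps of the class, computed alike, that change has a median of +2.7 kcal/mol; its middle eight tenths run from +2.5 kcal/mol to +3.0 kcal/mol: this step lies inside that span. For a next step of this class computed alike, add the class's median to its barrier at M06-2X/def2-TZVP and allow 0.3 kcal/mol either way for the barrier at ωB97M-V/def2-TZVP: of the steps counted, eight of ten or more bear that out. Taken as it is, this step's barrier at M06-2X/def2-TZVP misses the one at ωB97M-V/def2-TZVP by 2.7 kcal/mol; adding the median gives 37.6 kcal/mol and leaves 0.0 kcal/mol: within the allowance. This step is one of the 109 steps counted.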